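Both reactions start from the same aldehyde, `[O:8]=[CH:9]c1ccccc1Cl`, with the same chlorinated benzene ring, and its carbon C9 and oxygen O8 do the same job in each. The trifluoromethyl case is drawn as `FC(F)(F)[C:7]([CH:3]=[CH2:5])=[CH2:6].Clc1ccccc1[CH:9]=[O:8]>>FC(F)(F)[C:7]1=[CH:3][CH2:5][O:8][C@H:9](c2ccccc2Cl)[CH2:6]1`. Two bonds form, C6-C9 and C5-O8, and a six-membered ring closes. C9-O8 drops to a single bond, C6-C7 and C3-C5 each drop to a single bond, and C7-C3 rises to a double bond.

The one change is the group on C7: a trifluoromethyl group in `[CH2:5]=[CH:3][C:7](=[CH2:6])C(F)(F)F`, an ethyl group in `[CH2:5]=[CH:3][C:7](=[CH2:6])CC`. C7 takes part in neither new bond. It is bonded directly to C6, one end of C6-C9, and it stands two bonds away from C5, one end of C5-O8. What does the swap do to the barrier? Does it reach the neighbouring bond, C6-C9, and the distant one, C5-O8? Where does the step end?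

Here the level is ωB97M-V/def2-TZVP//B3LYP-D3(BJ)/def2-SVP in the gas phase, energies are told in electronic energy and a barrier is measured from the separated molecules, save where something else is named. From the ethyl member to the trifluoromethyl member the barrier in electronic energy above the separated molecules at ωB97M-V/def2-TZVP//B3LYP-D3(BJ)/def2-SVP in the gas phase goes up by 1.1 kcal/mol, from 20.6 kcal/mol to 21.7 kcal/mol.

Now the two transition states. Take C6-C9, the new bond with one end on the neighbour of C7: C6-C9 at the transition state of the ethyl member, 2.08 Å, is shorter than that bond at the transition state of the trifluoromethyl member, 2.12 Å. Then C5-O8, at the opposite end of the diene: C5-O8 at the transition state of the ethyl member, 1.99 Å, is longer than that bond at the transition state of the trifluoromethyl member, 1.93 Å.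

Bond orders come next, and the bond orders are of Wiberg's kind, in the IAO basis, at B3LYP-D3(BJ)/def2-SVP. How far have the two new bonds come by that measure? The mean share of their change in bond order that the two forming bonds have made at the transition state of the ethyl member, 43%, and that at the transition state of the trifluoromethyl member, 43%, are about the same. Bond against bond, at the transition state of the trifluoromethyl member, C5-O8 and C6-C9 are about equally far along. The evenness of the two bonds' change comes out as a synchronicity of 0.99 at the transition state of the trifluoromethyl member, beside a synchronicity of 0.94 at the transition state of the ethyl member. As for the place of the saddle point along the path, the transition state is central in both members.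

The step ends at the ring products `FC(F)(F)C1=CCO[C@H](c2ccccc2Cl)C1` and `CCC1=CCO[C@H](c2ccccc2Cl)C1`, and the reaction energy in electronic energy between the separate, relaxed molecules of the two sides at ωB97M-V/def2-TZVP//B3LYP-D3(BJ)/def2-SVP in the gas phase for the trifluoromethyl member, -29.8 kcal/mol, is lower than that for the ethyl member, -27.8 kcal/mol. A second pair of barriers stands beside the first: the barrier in electronic energy above the separated molecules at B3LYP-D3(BJ)/def2-SVP in the gas phase for the ethyl member, 15.2 kcal/mol, and that for the trifluoromethyl member, 15.6 kcal/mol, are about the same.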